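Notes to self. Reactant end of the path, every bond still as drawn: `C[C:6](=O)[O:8]/[C:2](C)=[CH:3]\[C:4](c1ncco1)=[O:7]>>C[C:6](=O)[O:7]/[C:4](c1ncco1)=[CH:3]\[C:2](C)=[O:8]`. As drawn, from left to right, this step is a 1,5-shift of an acyl group between the two oxygens of an enol ester of a 1,3-dicarbonyl compound.

Take the left-hand structure as it stands. The chain to follow runs O8, C2, C3, C4, O7. O8 is the ester oxygen: it is bonded on one side to C6, the carbonyl carbon of an acetyl group, and on the other to C2. C2 carries a methyl group and is joined by a double bond to C3. C3 bears one hydrogen and nothing else beyond its two chain neighbours. C4 is joined to C3 by a single bond, has O7 as its ketone oxygen, and bears the oxazole ring. That ring is five-membered, with one nitrogen and one oxygen, and it is attached to C4 through the carbon lying between those two heteroatoms. None of the ring's bonds changes in this step.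

Now the bonds. O7-C6 is the new bond: the ketone oxygen takes up the acetyl carbon. O8-C6 breaks. That makes one bond formed and one broken, both at C6, and the acetyl group passes from the oxygen on C2 to the oxygen on C4. C6 keeps its methyl group and its own carbonyl oxygen. The chain between the two oxygens rearranges its double bonds in the same step. C4-C3 rises to a double bond. C3-C2 drops to a single bond. C2-O8 rises to a double bond. O7-C4 drops to a single bond.

Read the right-hand structure against that. C4 now carries O7 as the ester oxygen, the oxazole ring and a double bond to C3. C2 now carries its methyl group and O8 as a ketone oxygen, so that end of the chain is a methyl ketone. C3 still bears its one hydrogen. The two ends of the chain differ in what they carry, a methyl group on C2 and the oxazole ring on C4, so the left-hand and right-hand structures are two different molecules: the reactant is the enol ester on the methyl side, and the product is the enol ester on the oxazole side.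

How far a bond has come means the share that it has made of its change in Wiberg bond order between the path's two ends; energies are electronic, at B3LYP-D3(BJ)/def2-SVP, in the gas phase, counted from the minimum at the reactant end of the path. This step's barrier is 13.5 kcal/mol and its reaction energy +0.6 kcal/mol. At the saddle point O7-C6 measures 1.75 Å (bond order 0.46) and O8-C6 measures 1.76 Å (bond order 0.45). There the two forming and breaking bonds have come 51% of their way on the mean; in its class, 73 steps computed alike, the median is 50% and eight of ten lie between 49% and 51%: this step lies at the upper edge of that span, within a point of its end. These steps split at their median reaction energy, +0.3 kcal/mol: the half with the lower reaction energies has its saddle points at a median of 50%, the other half at 51%: within a point of each other: in this class the two halves do not part; this step is of the half with the higher reaction energies. Beside two other classes computed alike, from the most downhill on, each with its median reaction energy and the median of how far the bonds have come at its saddle points: 205 steps of the kind a 1,3-dipolar cycloaddition of a nitrile sulfide to an alkyne: -75.4 kcal/mol, 18%; 53 steps of the kind a [2+2] cycloaddition of a ketene with an alkene to a cyclobutanone: -28.4 kcal/mol, 41%; this step's own class, 73 steps: +0.3 kcal/mol, 50%. On a next step of this step's class allow for one point to either side of the class's median: eight of ten or more of its steps lie within that.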